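The groups on and next to the reacting atoms can be read from the reaction as drawn: `C[C:6]#[N+:3][C-:2](C1OCCO1)[CH:8]=[CH2:4]>>C[C:6]1=[N:3][C:2](C2OCCO2)=[CH:8][CH2:4]1`. The step drawn here, read from left to right, is a 1,5-electrocyclisation of a C-vinyl nitrile ylide.

The reactant carries a methyl group on C6, and C6 is joined by a triple bond to N3, which bears the formal positive charge. N3 is also bonded to C2, which bears the formal negative charge. C2 has no hydrogen and holds two carbon substituents besides N3: the vinyl unit, made up of C8 and C4, and a dioxolane ring attached through the carbon between its two oxygens. That attachment places two oxygen atoms one carbon away from C2. C8 bears one hydrogen, and C4, the methylene end, bears two. Neither C8 nor C4 carries any other group. The atoms C6, N3, C2, C8 and C4 form an open chain of five, with the methyl group attached at one end and the methylene group forming the other. The molecule as a whole is neutral, and its two formal charges stand on adjacent atoms.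

Between the two structures, the bond C6-C4 forms and joins the two ends of that chain. C6-N3 passes from a triple bond to a double bond. C2-C8 rises to a double bond. C8-C4 drops to a single bond. No bond breaks as drawn, and the methyl group and the dioxolane ring remain on C6 and C2. What is new in the product is an uncharged five-membered ring of one nitrogen and four carbons, in which C4 is a methylene group bonded to C6 and C8.

Both barriers count from the reactant at its lowest located minimum, at B3LYP-D3(BJ)/def2-SVP, with geometries and harmonic frequencies of that level, as an ideal gas at 298.15 K and 1 atm; in this class one molecule passes through the saddle point. A Gibbs free energy of activation adds to the electronic barrier the changes in zero-point energy, thermal enthalpy and, times minus the temperature, entropy. This reaction's barrier: 13.7 kcal/mol in electronic energy, 14.2 kcal/mol in free energy; the correction is +0.5 kcal/mol. The entropy term alone comes to +1.8 kcal/mol: a single molecule keeps its translation and nearly all its rotation on the way to the saddle point. Four in five of 66 counted reactions of the class show a correction from -0.2 kcal/mol to +1.0 kcal/mol, median +0.7 kcal/mol; here it lies inside that range. Adding 0.7 kcal/mol to the electronic barrier of each of these reactions gave the one in free energy to within 0.9 kcal/mol in at least four cases in five: the margin to keep. Here: 14.4 kcal/mol by the sum, 14.2 kcal/mol by the calculation: 0.2 kcal/mol apart, inside the margin.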